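Start with what is drawn. The reactant `C/[N:2]=[CH:5]\[CH2:6]O` is an imine. Its nitrogen N2 carries a methyl group, and its carbon C5 carries the hydrogen H5 and the methylene carbon C6. C6 in turn bears a hydroxyl group. The products are `O[CH3:6]` and `C[N+:2]#[C-:5]`. To get from one side to the other, C5 has to give up two partners. The bond C6-C5 breaks, the bond C5-H5 breaks, and the bond C6-H5 forms. C5, C6 and H5 make up a ring of three atoms at the transition state, and C5-N2 lies outside that ring. In the product drawing C5 has a formal negative charge and N2 a formal positive one. The methyl group and the hydroxyl group sit next to the reacting atoms and keep all their own bonds.

What would one make of this from the structures alone? The forecaster reasoned that the products should lie well above the imine in energy. It reasoned that a hydrogen shift across three atoms tied to a carbon-carbon cleavage should cost a lot, and it guessed the barrier on that footing. The forecaster argued that the transition state should look like the products, so that it would be late. On the sequence, the forecaster thought that the carbon-carbon bond would be the softer coordinate and should stretch ahead of the hydrogen. The hydrogen was expected to move only near and past the saddle point. The forecaster concluded that C6-C5 would change before C5-H5, and that the path would run in two stages through one transition state.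

Now to the calculation, and two conventions come with it. For the energies, energies are given in electronic energy at B3LYP-D3(BJ)/def2-SVP in the gas phase, unless something else is named, and a barrier is counted from the minimum at the reactant end of the path. For the bonds, by bond order is meant the Wiberg bond order in the IAO basis, by charge the IAO charge.

Follow the path from the reactant end and look at the three atoms of the ring. Close to the start of the stretch the thing to check is where H5 stands relative to its two carbons: at 4% of the stretch of the path in which the bonds change the electronic energy at B3LYP-D3(BJ)/def2-SVP in the gas phase is 27.7 kcal/mol above the minimum at the reactant end of the path, with C6-H5 at 2.53 Å (bond order 0.01), C5-H5 at 1.10 Å (0.93), C6-C5 at 1.98 Å (0.81).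

The next question is how high the top of the path is. For the climb the computed path has a barrier in electronic energy above the minimum at the reactant end of the path at B3LYP-D3(BJ)/def2-SVP in the gas phase that comes to 85.7 kcal/mol. A single point at the second method on the same geometry yields a barrier in electronic energy above the minimum at the reactant end of the path at ωB97M-V/def2-TZVP//B3LYP-D3(BJ)/def2-SVP in the gas phase that comes to 92.8 kcal/mol. Set against that height, the blind forecast of 68.0 kcal/mol for the barrier in electronic energy above the minimum at the reactant end of the path at B3LYP-D3(BJ)/def2-SVP in the gas phase lies 17.7 kcal/mol under the calculated value.

Where on the path does this top lie? The transition state lies at 41% of the stretch of the path in which the bonds change. Regarding its position, the blind forecast that the transition state would be late does not hold: judged by how far the bond changes have come, the transition state is early.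

Which of the bonds has moved on at the top? Among the ring bonds, at the transition state, C6-C5 is further along than C5-H5. Turning to the sequence along the whole path: the blind forecast that C6-C5 would change before C5-H5 along the path has the numbers leaning for it: they put C6-C5 ahead, though not by enough on every measure for a firm call. The forecast that the path would run in two stages does not hold: the path has a single stage.

What remains is the product end, where the thing to look at is which carbon now has H5 and how the two fragments stand to each other: at 98% of the stretch of the path in which the bonds change the electronic energy at B3LYP-D3(BJ)/def2-SVP in the gas phase is 29.7 kcal/mol above the minimum at the reactant end of the path, with C6-H5 at 1.08 Å (bond order 0.89), C5-H5 at 1.83 Å (0.07), C6-C5 at 2.91 Å (0.03).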